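Four bonds are in play in `CC(=O)[C@@H:1]1[CH:9]=[CH:3][O:2]1>>CC(=O)/[CH:1]=[CH:9]/[CH:3]=[O:2]`: O2-C1, O2-C3, C9-C1 and C3-C9. O2-C1 breaks. It is the one bond of the four that disappears from the drawing, and no pair of atoms that is unbonded in the reactant becomes bonded in the product. What is made is bond order: O2-C3 rises to a double bond, C9-C1 rises to a double bond, and C3-C9 drops to a single bond.

The reactant `CC(=O)[C@@H:1]1[CH:9]=[CH:3][O:2]1` is a four-membered ring of C1, C9, C3 and O2. C1 is its saturated carbon: it carries a hydrogen and the acetyl group, it is bonded to O2 and to C9, and it is the stereocentre of the molecule. C9 and C3 are the two carbons of the ring's double bond. O2 has two carbon neighbours, C1 and C3.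

Now each atom can be traced into the product `CC(=O)/[CH:1]=[CH:9]/[CH:3]=[O:2]`. O2 has C3 as its one neighbour and is the oxygen of an aldehyde group. C3 is the aldehyde carbon, with its hydrogen still in place. C9 has the same three neighbours as in the reactant: C1, C3 and its hydrogen. C1 is an alkene carbon in the product, with the acetyl group on it and no stereocentre. The double bond between C1 and C9 is drawn trans, with the acetyl group and the aldehyde group on opposite sides. The carbonyl of the acetyl group is drawn alike on both sides of the arrow. The product is an open chain in which two carbonyl groups flank the carbon-carbon double bond. At the saddle point of this step a carbonyl group is turned s-cis to the forming carbon-carbon double bond beside it.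

No structure was relaxed in a solvent: each number there rests on single points at the gas-phase geometries and is set against the gas phase; energies are electronic, at B3LYP-D3(BJ)/def2-SVP, the barrier counted from the minimum at the reactant end of the path; 0.5 kcal/mol or less counts as about the same. For the opening of this ring the calculation gives a barrier of 25.8 kcal/mol in the gas phase. With the conductor-like model, acetonitrile lowers the barrier by 0.8 kcal/mol; toluene lowers it by 0.4 kcal/mol: the second counts as about the same as in the gas phase. With SMD, acetonitrile lowers the barrier by 0.6 kcal/mol; toluene lowers it by 0.2 kcal/mol: the second counts as about the same as in the gas phase. C1 keeps the acetyl group throughout the step. For each solvent the two continuum models, the conductor-like one and SMD, give barriers within 0.5 kcal/mol of each other. Charges are IAO charges. The labelled atoms are C1, C9, C3 and O2, the ring atoms of the drawn reactant, and at them O2-C1 breaks, O2-C3 and C9-C1 rise to double bonds, and C3-C9 drops to a single bond. At the transition state the labelled atoms bear 0.13 e more charge, signs aside, than at the reactant end of the path. In every 100 steps computed alike whose labelled atoms bear over 0.10 e more charge, signs aside, at the transition state, acetonitrile in the conductor-like model lowers the barrier in 64, raises it in 15 and leaves it about the same in 21: this step belongs to the 64 with the lower barrier; in SMD acetonitrile lowers this step's barrier.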